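`C[N+:9]([C-:8](c1cccc(Cl)c1)[CH:1]=[CH2:7])=[CH2:6]`

The one bond we have to make is C6-C7, in the reaction we have on the board: `C[N+:9]([C-:8](c1cccc(Cl)c1)[CH:1]=[CH2:7])=[CH2:6]>>C[N:9]1[C:8](c2cccc(Cl)c2)=[CH:1][CH2:7][CH2:6]1`. No bond in the drawing breaks outright. What the drawing does show is a shift of the double bonds: N9-C6 drops to a single bond, C1-C7 drops to a single bond, and C8-C1 rises to a double bond. The step drawn here, read from left to right, is a 1,5-electrocyclisation of a C-vinyl azomethine ylide.

Let us walk round the left-hand structure. N9 carries a methyl group, a formal positive charge and a double bond to the methylene carbon C6. C8 stands next to N9, carries a formal negative charge and holds the chlorophenyl ring. C1 is joined to C8 and bears the double bond to the terminal carbon C7. So the chain runs C6, N9, C8, C1, C7, and its two ends are the atoms we have to join.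

On the right-hand side the formal charges are gone. The product has a five-membered ring with one nitrogen in it. Going round that ring we meet N9, C8, C1, C7 and C6. The methyl group on N9 and the chlorophenyl ring on C8 stand outside the ring. C7 is a terminal carbon on the left and a ring methylene carbon on the right.

Now we take the path from the reactant end, point by point. What follows is electronic energy at B3LYP-D3(BJ)/def2-SVP in the gas phase wherever nothing else is named, with each barrier counted from the minimum at the reactant end of the path. By bond order is meant the Wiberg bond order in the IAO basis. Along the path the bonds change in one stage.

The pair to watch is C6 and C7, the two ends of the chain. At 2% of the stretch of the path in which the bonds change the electronic energy at B3LYP-D3(BJ)/def2-SVP in the gas phase is 4.4 kcal/mol above the minimum at the reactant end of the path, with C6-C7 at 2.73 Å (bond order 0.20).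

Where does the transition state lie? The transition state lies at 31% of the stretch of the path in which the bonds change. How high is the barrier at that saddle point? The climb comes out as a barrier of 8.3 kcal/mol in electronic energy above the minimum at the reactant end of the path at B3LYP-D3(BJ)/def2-SVP in the gas phase, with a barrier of 7.2 kcal/mol in electronic energy above the minimum at the reactant end of the path at ωB97M-V/def2-TZVP//B3LYP-D3(BJ)/def2-SVP in the gas phase beside it. How far has the bond change come there? Judged by how far the bond change has come at the transition state, 31% (under 40% early, over 60% late), the transition state is early; the per cent of the stretch says where it lies on the way, which is another measure. Where along the stretch does C6-C7 stand midway through its change? C6-C7 reaches half of its change at 45% of the stretch of the path in which the bonds change.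

We look once more at C6 and C7. At 95% of the stretch of the path in which the bonds change the electronic energy at B3LYP-D3(BJ)/def2-SVP in the gas phase is 27.0 kcal/mol below the minimum at the reactant end of the path, with C6-C7 at 1.77 Å (bond order 0.95). At 95% of that stretch the path is not yet at its end: the energy there lies 13.7 kcal/mol above the minimum at the product end of the path. The step comes with a -40.7 kcal/mol reaction energy in electronic energy between the minima at the two ends of the path at B3LYP-D3(BJ)/def2-SVP in the gas phase.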